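The bonds to be made and broken can be read from `C1CC1[N+:5](=[CH2:3])[O-:2].C[N:7]=[CH2:9]>>C[N:7]1[CH2:3][N:5](C2CC2)[O:2][CH2:9]1`: C3-N7 and O2-C9 form, C3-N5 drops to a single bond, and N7-C9 drops to a single bond. The step drawn here, read from left to right, is a 1,3-dipolar cycloaddition of a nitrone to an imine. The nitrone `[CH2:3]=[N+:5]([O-:2])C1CC1` carries a cyclopropyl group on N5, the nitrogen with the formal positive charge; O2, on that same nitrogen, bears the formal negative charge, and C3 is a methylene end with two hydrogens. The imine `[CH2:9]=[N:7]C` is neutral, with a methyl group on N7 and a methylene end at C9. The product `C[N:7]1[CH2:9][O:2][N:5](C2CC2)[CH2:3]1` is a neutral five-membered ring with two nitrogens and one oxygen in it: N5 and N7 each have three single bonds, and O2 has two and no formal charge. One level throughout, B3LYP-D3(BJ)/def2-SVP, geometries and harmonic frequencies included; 298.15 K, ideal gases at 1 atm each; in this class two molecules meet at the saddle point; each barrier is taken from the separated molecules. This step's numbers are for its exo transition state, which lies above the endo one. To reach a free energy of activation the electronic barrier is corrected for zero-point energy, for thermal enthalpy and, through minus the temperature times its change, for entropy. This step's barrier goes from 12.2 kcal/mol in electronic energy to 26.9 kcal/mol in free energy: by +14.7 kcal/mol. Taken alone the entropy term amounts to +13.3 kcal/mol; joining two freely moving molecules into one unit at the saddle point trades translation and rotation for vibration. +15.0 kcal/mol is the median correction over 64 of the class's steps, and +14.4 kcal/mol to +15.8 kcal/mol holds four in five of them; the step told here lies inside that range. Adding 15.0 kcal/mol to the electronic barrier of each of these steps gave the one in free energy to within 0.8 kcal/mol in at least four cases in five: the margin to keep. For this step the sum is 27.2 kcal/mol, the computed barrier 26.9 kcal/mol: a gap of 0.3 kcal/mol, inside the margin.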